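Notes to self on this step: `COc1cccc(/[CH:1]=[CH:8]/[CH2:2][Se@:5](C)=[O:6])c1>>COc1cccc([C@H:1]([CH:8]=[CH2:2])[O:6][Se:5]C)c1`.

On first sight of these structures the forecaster pictured a small ring of reacting atoms. It reasoned that those atoms would already be held close in the reactant, and it expected the cost of bringing them together to be modest.

Reading the drawing for myself: C1 carries the aryl ring with its methoxy group and is double-bonded to C8. C8 is joined to the methylene carbon C2, and C2 is bonded to Se5, which carries a methyl group and O6. On the right-hand side O6 sits on C1, Se5 stays on O6 with its methyl group, and C8-C2 ends a vinyl group. So C1-O6 forms and C2-Se5 breaks. C1-C8 drops to a single bond, C8-C2 rises to a double bond, and Se5-O6 drops to a single bond. At the transition state the reacting atoms form a ring of five.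

The step drawn here, read from left to right, is a [2,3]-sigmatropic rearrangement of an allylic sulfoxide or selenoxide (the Mislow-Evans type).

Back to the forecaster and its energy argument. The forecaster reasoned that a strong new carbon-oxygen bond should more than pay for the weak carbon-selenium bond and for the lost conjugation between aryl ring and alkene. It expected a step that gives off energy. The forecaster judged that these points together should fix its estimate of the barrier.

For the geometry, the forecaster pictured some positive character at the ends of the allyl unit, and it expected the aryl ring on C1 to stabilise that charge. The forecaster reasoned that the meta methoxy group would donate little to this. It expected C2-Se5 to be stretched past its normal length while C1-O6 should still be only partly formed. The forecaster concluded that an exothermic step with an easy climb should have an early transition state, one that looks like the reactant.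

Now the energies. Unless something else is named, an energy here is an electronic energy at ωB97M-V/def2-TZVP on geometries from B3LYP-D3(BJ)/def2-SVP in the gas phase and a barrier is counted from the reactant at its lowest located minimum. The step as a whole comes to a reaction energy of -12.0 kcal/mol at ωB97M-V/def2-TZVP//B3LYP-D3(BJ)/def2-SVP in the gas phase, in electronic energy, between the reactant and the product, each at its lowest located minimum. For the climb, the calculation gives a 17.5 kcal/mol barrier at ωB97M-V/def2-TZVP//B3LYP-D3(BJ)/def2-SVP in the gas phase, in electronic energy, above the reactant at its lowest located minimum. The blind forecast of 14.0 kcal/mol for the barrier in electronic energy above the reactant at its lowest located minimum at ωB97M-V/def2-TZVP//B3LYP-D3(BJ)/def2-SVP in the gas phase turned out 3.5 kcal/mol too low.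

On to the geometry, with the forming bond. The product has C1-O6 measuring 1.43 Å at the product end of the path. The optimised saddle point has C1-O6 measuring 2.14 Å at the transition state. The forecast of 2.15 Å for C1-O6 turned out 0.01 Å too long, which counts as a hit.

Now the breaking bond. The reactant has C2-Se5 measuring 2.05 Å at the reactant end of the path, and the saddle point has C2-Se5 measuring 2.57 Å at the transition state. The forecast of 2.45 Å for C2-Se5 turned out 0.12 Å too short, which counts as a hit.

How far have the bonds come? A note on terms: the charges are IAO charges and the bond orders are of Wiberg's kind, in the IAO basis, at B3LYP-D3(BJ)/def2-SVP. The saddle point shows a bond order of 0.31 for C1-O6 at the transition state and a bond order of 0.36 for C2-Se5. Along the allyl unit it shows a bond order of 1.49 for C8-C2 and a bond order of 1.41 for C1-C8. The selenium-oxygen unit has a bond order of 1.17 for Se5-O6. For the charges on that unit, the computed values are 1.07 e on Se5 at the reactant end of the path and 0.72 e on Se5 at the transition state. On the oxygen the pair is -0.86 e on O6 at the reactant end of the path and -0.72 e on O6 at the transition state.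

As for progress, C1-O6 has made 30% of its change in bond order. Likewise, C2-Se5 has made 54% of its change in bond order. C2-Se5 is further along than C1-O6 at the transition state. On average the two forming and breaking bonds stand at 42% of their change in bond order at the transition state. The same structure has a synchronicity of 0.71 at the transition state. The path runs in one stage. The blind forecast that the transition state would be early does not hold: the transition state is central.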